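When one group on an azide is exchanged, which of the two new bonds of its ring closure feels the exchange, and what becomes of the barrier?

The methoxymethyl member is drawn as `COC[N:3]=[N+:6]=[N-:2].C[C:9](C)=[CH:1]CC#N>>COC[N:3]1[N:6]=[N:2][C:9](C)(C)[C@H:1]1CC#N`. The 3-chlorophenyl member is drawn as `Clc1cccc([N:3]=[N+:6]=[N-:2])c1.C[C:9](C)=[CH:1]CC#N>>C[C:9]1(C)[N:2]=[N:6][N:3](c2cccc(Cl)c2)[C@@H:1]1CC#N`. The partner in both is the same alkene, `C[C:9](C)=[CH:1]CC#N`, with two methyl groups on C9 and a cyanomethyl chain on C1. Two bonds form, N3-C1 and N2-C9, and the atoms N3, N6, N2, C9 and C1 close a ring of five atoms. C1-C9 and N3-N6 each drop to a single bond.

The exchanged group sits on N3, an atom that gains a bond. The methoxymethyl group joins N3 through a methylene carbon, the 3-chlorophenyl group through a ring carbon. How high is each barrier? Does N3-C1, the bond on the atom carrying the group, respond at the transition state, or does N2-C9 at the other end of the azide?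

Start with the barrier. What follows is electronic energy at ωB97M-V/def2-TZVP on geometries from B3LYP-D3(BJ)/def2-SVP in the gas phase, with each barrier counted from the separated molecules, wherever nothing else is named. For this pair, from the methoxymethyl member to the 3-chlorophenyl member the barrier in electronic energy above the separated molecules at ωB97M-V/def2-TZVP//B3LYP-D3(BJ)/def2-SVP in the gas phase goes down by 1.1 kcal/mol, from 20.8 kcal/mol to 19.7 kcal/mol.

Now the saddle points. The bond orders are of Wiberg's kind, in the IAO basis and the charges are IAO charges, at B3LYP-D3(BJ)/def2-SVP. How far along the path does each member stand there? In the calculation, the transition state is early in both members.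

The bond on the changed atom comes next. What does N3-C1 do? The two members are about the same in the N3-C1 distance, the charge on C1 and the charge on C9, all at the transition state.

That leaves the other new bond, on N2, the end nitrogen two bonds away from N3. How long is N2-C9 in each member? Across the pair, N2-C9 at the transition state of the 3-chlorophenyl member, 2.10 Å, is shorter than that bond at the transition state of the methoxymethyl member, 2.15 Å. Within each member the two new bonds can be set side by side. For the methoxymethyl member, N3-C1 at the transition state of the methoxymethyl member, 2.18 Å, and N2-C9, 2.15 Å, are about the same. For the 3-chlorophenyl member, N3-C1 at the transition state of the 3-chlorophenyl member, 2.18 Å, is longer than N2-C9, 2.10 Å.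

Then the charges on the two end nitrogens of the azide, the atoms taking the new bonds. The charge on N3 at the transition state of the methoxymethyl member, -0.24 e, is more negative than that at the transition state of the 3-chlorophenyl member, -0.19 e. At the other end, the charge on N2 at the transition state of the methoxymethyl member, -0.18 e, is more negative than that at the transition state of the 3-chlorophenyl member, -0.15 e.

Where does the step end? Both members finish in the ring drawn above, and the reaction energy in electronic energy between the separate, relaxed molecules of the two sides at ωB97M-V/def2-TZVP//B3LYP-D3(BJ)/def2-SVP in the gas phase for the methoxymethyl member, -34.2 kcal/mol, is lower than that for the 3-chlorophenyl member, -32.7 kcal/mol.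

How far does the gap between the barriers hang on the method? The barrier in electronic energy above the separated molecules at B3LYP-D3(BJ)/def2-SVP in the gas phase for the methoxymethyl member, 13.1 kcal/mol, and that for the 3-chlorophenyl member, 12.9 kcal/mol, are about the same.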